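`COC(=O)[C:3]1=[C:7](C=O)[C@@H:2]2O[C@H:5]1[CH:8]=[CH:6]2`

Start with what you can read off the drawing. C3 carries an ester group and C7 carries an aldehyde group, and those two carbons share a ring double bond. Next to them sit C2 and C5, the two bridgehead carbons, each with one hydrogen, and an oxygen bridges that pair. C6 and C8 carry only hydrogen and share the second double bond. Here is the step as drawn: `COC(=O)[C:3]1=[C:7](C=O)[C@@H:2]2O[C@H:5]1[CH:8]=[CH:6]2>>COC(=O)[c:3]1[c:7](C=O)[cH:2]o[cH:5]1.[CH:6]#[CH:8]`. The step drawn here, read from left to right, is a retro-Diels-Alder loss of an alkyne from a 7-oxanorbornadiene to a furan. Which bonds go? C2-C6 breaks and C5-C8 breaks. In the drawn products, C6 and C8 leave joined by a triple bond. The ring that holds the oxygen and both substituted alkene carbons has five atoms as drawn, and that ring remains in the furan.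

What would you expect from these structures alone? The forecaster reasoned that the two breaking bonds differ only in whether the ester or the aldehyde sits one atom away, and that they should therefore change together. The forecaster pictured long breaking bonds and a ring flattened toward the furan at the saddle, so it judged the transition state to be late. The path should run in a single stage through one saddle, with no intermediate on the way. The forecaster argued that the stabilisation gained in the furan ring would offset the cost of two cleavages, and that the poor stability of the free alkyne would count against the step. That balance should fix the height of the barrier.

Now follow the path from the reactant end. Barriers are counted from the minimum at the reactant end of the path; unless something else is named they are given in electronic energy, in the gas phase, at B3LYP-D3(BJ)/def2-SVP. The bond orders are of Wiberg's kind, in the IAO basis. Keep your eye on C2-C6 and C5-C8 here: 50% into the stretch of the path in which the bonds change, the electronic energy at B3LYP-D3(BJ)/def2-SVP in the gas phase stands at 36.7 kcal/mol above the minimum at the reactant end of the path; C2-C6 is 2.09 Å long (bond order 0.43), C5-C8 is 2.17 Å long (0.39).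

How high is the climb? The calculation puts it at a 36.7 kcal/mol barrier in electronic energy above the minimum at the reactant end of the path at B3LYP-D3(BJ)/def2-SVP in the gas phase. Beside that stands a 41.2 kcal/mol barrier in electronic energy above the minimum at the reactant end of the path at ωB97M-V/def2-TZVP//B3LYP-D3(BJ)/def2-SVP in the gas phase. On the height, the blind forecast of 33.0 kcal/mol for the barrier in electronic energy above the minimum at the reactant end of the path at B3LYP-D3(BJ)/def2-SVP in the gas phase came out 3.7 kcal/mol too low.

Where does the transition state lie? The transition state lies at 52% of the stretch of the path in which the bonds change. The blind forecast that the transition state would be late does not hold: judged by how far the bond changes have come, the transition state is central.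

How far has each breaking bond come at that point? C5-C8 and C2-C6 are about equally far along at the transition state. As to the sequence, the blind forecast that the two bonds would change together along the path is left without a verdict here.

And the shape of the profile? The forecast that the path would run in one stage holds: the path has a single stage.

Now go on along the path and look again at C2-C6 and C5-C8: 95% into the stretch of the path in which the bonds change, the electronic energy at B3LYP-D3(BJ)/def2-SVP in the gas phase stands at 22.1 kcal/mol above the minimum at the reactant end of the path; C2-C6 is 2.56 Å long (bond order 0.06), C5-C8 is 2.59 Å long (0.06). At 95% of that stretch the path is not yet at its end: the energy there lies 12.2 kcal/mol above the minimum at the product end of the path. The calculation gives a reaction energy in electronic energy between the minima at the two ends of the path at B3LYP-D3(BJ)/def2-SVP in the gas phase that comes to 9.9 kcal/mol.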